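In `CO/[C:8](=[N:6]\C)[N-:1][N+:5]#[C:4]c1ccccc1F>>CO[c:8]1[n:6](C)[c:4](-c2ccccc2F)[n:5][n:1]1` the carbon C4 carries a fluorophenyl group and the nitrogen N6 carries a methyl group. C8, the neighbour of N6, carries a methoxy group. N1, the other neighbour of C8, bears the formal negative charge, and N5 bears the formal positive charge and is triple-bonded to C4.

What links the two ends? Read along the chain, C4 is joined to N5, N5 to N1, N1 to C8 and C8 to N6, so a bond between C4 and N6 closes a ring.

The step drawn here, read from left to right, is a ring closure of an N-imidoyl nitrile imine to a 4H-1,2,4-triazole.

Which bonds change as drawn? The new bond is C4-N6. N1-C8 rises to a double bond, C4-N5 drops from a triple to a double bond and C8-N6 drops to a single bond. The product `COc1nnc(-c2ccccc2F)n1C` has a five-membered ring and carries no formal charges.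

What does the closure cost? The saddle point and the minima on both sides were optimised at B3LYP-D3(BJ)/def2-SVP. Unless something else is named, an energy here is an electronic energy at B3LYP-D3(BJ)/def2-SVP in the gas phase and a barrier is counted from the reactant at its lowest located minimum. How high is the barrier to closing C4-N6? On these structures the calculation finds a 6.0 kcal/mol barrier in electronic energy above the reactant at its lowest located minimum at B3LYP-D3(BJ)/def2-SVP in the gas phase. For the whole step it finds a reaction energy that comes to -51.7 kcal/mol in electronic energy between the reactant and the product, each at its lowest located minimum at B3LYP-D3(BJ)/def2-SVP in the gas phase.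

What do those structures give with another basis set? A single point on each yields a 4.9 kcal/mol barrier in electronic energy above the reactant at its lowest located minimum at B3LYP-D3(BJ)/6-31G(d)//B3LYP-D3(BJ)/def2-SVP in the gas phase. Beside it stands a reaction energy that comes to -53.9 kcal/mol in electronic energy between the reactant and the product, each at its lowest located minimum at B3LYP-D3(BJ)/6-31G(d)//B3LYP-D3(BJ)/def2-SVP in the gas phase.

And with a different functional and a different basis set? Single points on the same structures yield a 6.1 kcal/mol barrier in electronic energy above the reactant at its lowest located minimum at PBE0-D3(BJ)/def2-TZVP//B3LYP-D3(BJ)/def2-SVP in the gas phase. Beside it stands a reaction energy that comes to -55.9 kcal/mol in electronic energy between the reactant and the product, each at its lowest located minimum at PBE0-D3(BJ)/def2-TZVP//B3LYP-D3(BJ)/def2-SVP in the gas phase.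

How far does this barrier stand from the one at the level of the geometry? Going from B3LYP-D3(BJ)/def2-SVP to PBE0-D3(BJ)/def2-TZVP//B3LYP-D3(BJ)/def2-SVP, in electronic energy in the gas phase, moves the barrier, counted from the reactant at its lowest located minimum, by 0.1 kcal/mol: the two values count as about the same.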